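Which bonds have to be made and broken in `C[C:8](=[CH2:1])[CH-:6][N+:7]#[C:4]c1ccc(C(F)(F)F)cc1>>C[C:8]1=[CH:6][N:7]=[C:4](c2ccc(C(F)(F)F)cc2)[CH2:1]1`?

As drawn, from left to right, this step is a 1,5-electrocyclisation of a C-vinyl nitrile ylide.

One bond has to be made, C4-C1, and none has to be broken outright. The other drawn changes are changes of bond order. C8-C1 drops to a single bond, C6-C8 rises to a double bond, and C4-N7, drawn triple in the ylide, is drawn double in the product.

What stands at the reacting atoms in the ylide? C1 is a methylene end, doubly bonded to C8, and C8 also carries a methyl group and its bond to C6. C6 bears one hydrogen and the formal negative charge. N7 bears the formal positive charge and is bonded to C6 and C4. C4 is the nitrile carbon, and its one substituent is a benzene ring with a trifluoromethyl group para to it.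

What is new in the product? The new bond closes a five-membered ring through C8, C6 and N7, and the formal charges are gone, leaving a neutral molecule. C1 is now a ring methylene between C4 and C8, and C4 is an imine carbon that holds the substituted benzene ring.

Geometries from B3LYP-D3(BJ)/def2-SVP; on them electronic energies in the gas phase, barriers from the reactant at its lowest located minimum. This step's barrier reads 13.7 kcal/mol at B3LYP/def2-SVP and 12.6 kcal/mol at B3LYP-D3(BJ)/def2-SVP, a move by -1.1 kcal/mol. Among the 73 steps of its class computed alike the median move is -0.8 kcal/mol; between -1.5 kcal/mol and -0.2 kcal/mol lie eight of ten: this step lies inside that span. For a next step of this class computed alike, add the class's median to its barrier at B3LYP/def2-SVP and allow 0.7 kcal/mol either way for the barrier at B3LYP-D3(BJ)/def2-SVP: eight of ten or more of the counted steps lay inside. Taken as it is, this step's barrier at B3LYP/def2-SVP misses the one at B3LYP-D3(BJ)/def2-SVP by 1.1 kcal/mol; with the median added it reads 12.9 kcal/mol and misses by 0.3 kcal/mol: within the allowance. This step is itself among the 73 steps counted.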